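Let us put the reaction on the board and look at what sits on the reacting atoms: `c1coc(/[CH:8]=[CH:6]/[CH:9]=[CH2:4])c1.COC(=O)[CH:1]=[CH2:5]>>COC(=O)[C@H:1]1[CH2:4][CH:9]=[CH:6][C@H:8](c2ccco2)[CH2:5]1`. On the left, C8 carries the furan ring and stands at one end of the four-carbon chain C8, C6, C9, C4; the other end, C4, is a methylene end. On the right, C1 carries the ester group, and its neighbour C5 is a methylene end as well. In the drawn product, C4-C1 and C8-C5 are the new bonds, and they close a six-membered ring with the furan ring on C8 and the ester group on C1. Reading along the drawing, C4-C9 and C6-C8 each drop to a single bond, C9-C6 rises to a double bond, and C1-C5 drops to a single bond.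

As drawn, from left to right, this step is a Diels-Alder reaction. At the saddle point the reacting atoms form a ring of six atoms, and the shape is exo. That saddle point and the minima on both sides are optimised at B3LYP-D3(BJ)/def2-SVP; each other level we take up is a single point on those geometries. How high is the barrier, and how far does the number differ from level to level? What follows is electronic energy at B3LYP-D3(BJ)/def2-SVP in the gas phase, with each barrier counted from the separated molecules, wherever nothing else is named.

We take the shifts before the barriers, beginning from the geometry's own level and going through the other levels one by one. In electronic energy in the gas phase, the change from B3LYP-D3(BJ)/def2-SVP to B3LYP/def2-SVP//B3LYP-D3(BJ)/def2-SVP raises the barrier, counted from the separated molecules, by 10.4 kcal/mol. Next on the board, in electronic energy in the gas phase, the change from B3LYP-D3(BJ)/def2-SVP to PBE0-D3(BJ)/def2-SVP//B3LYP-D3(BJ)/def2-SVP lowers the barrier, counted from the separated molecules, by 2.2 kcal/mol. For the third of these levels, in electronic energy in the gas phase, the change from B3LYP-D3(BJ)/def2-SVP to ωB97X-D/def2-SVP//B3LYP-D3(BJ)/def2-SVP raises the barrier, counted from the separated molecules, by 3.3 kcal/mol.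

Now the barriers themselves, in that same order. As the reference for those shifts we write down a barrier that comes to 12.3 kcal/mol above the separated molecules, in electronic energy at B3LYP-D3(BJ)/def2-SVP in the gas phase. Beside it goes a barrier that comes to 22.7 kcal/mol above the separated molecules, in electronic energy at B3LYP/def2-SVP//B3LYP-D3(BJ)/def2-SVP in the gas phase. The next entry on the board is a barrier that comes to 10.1 kcal/mol above the separated molecules, in electronic energy at PBE0-D3(BJ)/def2-SVP//B3LYP-D3(BJ)/def2-SVP in the gas phase. The calculation closes the column with a barrier that comes to 15.6 kcal/mol above the separated molecules, in electronic energy at ωB97X-D/def2-SVP//B3LYP-D3(BJ)/def2-SVP in the gas phase.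

What about the two ends of the step, the relaxed molecules on the left and the ring on the right? We start a second column with a -39.1 kcal/mol reaction energy between the separate, relaxed molecules of the two sides, in electronic energy at B3LYP-D3(BJ)/def2-SVP in the gas phase. Under it we write a -29.8 kcal/mol reaction energy between the separate, relaxed molecules of the two sides, in electronic energy at B3LYP/def2-SVP//B3LYP-D3(BJ)/def2-SVP in the gas phase. The following line carries a -49.7 kcal/mol reaction energy between the separate, relaxed molecules of the two sides, in electronic energy at PBE0-D3(BJ)/def2-SVP//B3LYP-D3(BJ)/def2-SVP in the gas phase. The column ends with a -49.0 kcal/mol reaction energy between the separate, relaxed molecules of the two sides, in electronic energy at ωB97X-D/def2-SVP//B3LYP-D3(BJ)/def2-SVP in the gas phase. Outside that comparison, for steps of this kind the more reliable ωB97M-V/def2-TZVP puts the reaction energy about 6 kcal/mol higher than ωB97X-D/def2-SVP does, which would make it about -43 kcal/mol for this step. ωB97M-V/def2-TZVP also gives this step a barrier of 17.6 kcal/mol.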